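I start with the drawing. The diene is `[CH2:3]=[C:9](C)[C:8](=[CH2:1])C(=O)OC`. The ester group sits on C8 and the methyl group on C9, and C1 and C3 are its two methylene ends. C1 stands next to the ester carbon C8, and C3 next to the methyl carbon C9. The partner is an aldehyde: `O=CC(F)F` in one reaction, `O=Cc1ncco1` in the other.

Here is the first reaction as drawn: `COC(=O)[C:8]([C:9](C)=[CH2:3])=[CH2:1].FC(F)[CH:7]=[O:2]>>COC(=O)[C:8]1=[C:9](C)[CH2:3][C@H:7](C(F)F)[O:2][CH2:1]1`. Two bonds form, C3-C7 and C1-O2. The new ring has six atoms: C1, O2, C7, C3, C9 and C8. C9-C8 rises to a double bond. C3-C9, C8-C1 and C7-O2 each drop to a single bond.

Now the one change. The group on C7 is difluoromethyl in one member and oxazol-2-yl in the other. It sits directly on an atom that takes a new bond.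

The forecaster reasoned that the barrier should depend mainly on how electrophilic C7 is. It argued that difluoromethyl would pull electron density out of the carbonyl. The oxazol-2-yl ring should stabilize the aldehyde through conjugation. The forecaster expected part of that conjugation to be lost as C7 turned tetrahedral. It concluded that the difluoromethyl aldehyde would have the lower barrier. It also guessed a size for the gap.

Here the level is ωB97M-V/def2-TZVP//B3LYP-D3(BJ)/def2-SVP in the gas phase, energies are told in electronic energy and a barrier is measured from the separated molecules, save where something else is named. The blind forecast that the difluoromethyl member would have the lower barrier holds: the barrier in electronic energy above the separated molecules at ωB97M-V/def2-TZVP//B3LYP-D3(BJ)/def2-SVP in the gas phase for the difluoromethyl member, 15.2 kcal/mol, is lower than that for the oxazol-2-yl member, 19.0 kcal/mol. On the size of the gap, the blind forecast of 3.0 kcal/mol for the gap by which the difluoromethyl member would lie below the other, both barriers taken in electronic energy above the separated molecules at ωB97M-V/def2-TZVP//B3LYP-D3(BJ)/def2-SVP in the gas phase, came out 0.8 kcal/mol too small, which counts as a hit. For my one change on C7, the barrier in electronic energy above the separated molecules at ωB97M-V/def2-TZVP//B3LYP-D3(BJ)/def2-SVP in the gas phase of the oxazol-2-yl member lies 3.8 kcal/mol above that of the difluoromethyl member.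

Next I look at the two transition states. The calculation has both exo, with the reacting atoms in a ring of six. Bond orders are Wiberg bond orders in the IAO basis, at B3LYP-D3(BJ)/def2-SVP. The group sits on C7. I start with C3-C7. C3-C7 at the transition state of the oxazol-2-yl member, 2.20 Å, is longer than that bond at the transition state of the difluoromethyl member, 2.11 Å. In bond order, the share of its change in bond order that C3-C7 has made at the transition state of the difluoromethyl member, 41%, and that at the transition state of the oxazol-2-yl member, 38%, are about the same.

Now I go to the other new bond, at the carbonyl oxygen. C1-O2 at the transition state of the oxazol-2-yl member, 1.94 Å, is shorter than that bond at the transition state of the difluoromethyl member, 2.08 Å. For the bond order of this one, the share of its change in bond order that C1-O2 has made at the transition state of the oxazol-2-yl member, 42%, is larger than that at the transition state of the difluoromethyl member, 32%. I set the two bonds of the oxazol-2-yl member side by side. At the transition state of the oxazol-2-yl member, C1-O2 and C3-C7 are about equally far along.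

How far along the path do these saddle points stand? The transition state is early in both members.

Where does the step end? The reaction energy in electronic energy between the separate, relaxed molecules of the two sides at ωB97M-V/def2-TZVP//B3LYP-D3(BJ)/def2-SVP in the gas phase for the oxazol-2-yl member, -33.2 kcal/mol, is higher than that for the difluoromethyl member, -38.4 kcal/mol.

Does the barrier go along with the C1-O2 distance here?

In this pair the lower barrier in electronic energy above the separated molecules at ωB97M-V/def2-TZVP//B3LYP-D3(BJ)/def2-SVP in the gas phase goes with the longer C1-O2 distance at the transition state.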